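At the reactant end of the path, before any bond has started to change, there is one molecule on the table, an acyl azide, and the step as drawn takes it to two: `O=[C:9]([N:6]=[N+:1]=[N-:7])[c:5]1cccc(-c2ccoc2)c1>>[N:7]#[N:1].O=[C:9]=[N:6][c:5]1cccc(-c2ccoc2)c1`. As drawn, from left to right, this step is a Curtius rearrangement.

Walk along the starting material atom by atom. C9 is the carbonyl carbon. It carries the carbonyl oxygen and two further neighbours: the ring carbon C5 on one side and N6 on the other. N6 is the inner nitrogen of the azide group, a chain of three nitrogens running N6, N1, N7. As drawn, N1 holds the formal positive charge and N7, at the free end, the formal negative charge. C5 belongs to a six-membered benzene ring and bears no hydrogen; its two ring neighbours each carry one. The one other substituent on that ring is a furan, a five-membered ring with one oxygen, and it stands meta to C5. The furan is joined through a carbon that has no direct bond to its oxygen. Neither ring is touched by the drawn change, and no hydrogen sits on any reacting atom.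

Now read the right-hand side. There stand dinitrogen, made of N1 and N7, and an aryl isocyanate, in which N6 sits between C9 and C5. Two bonds break: C5-C9 is lost, which takes the ring off the carbonyl carbon, and N6-N1 is lost, which parts the dinitrogen from N6. One bond forms: C5-N6 is the new bond, and it places the ring on the nitrogen. C9-N6 rises to a double bond. N1-N7, drawn double in the azide, is drawn triple in the dinitrogen. The carbonyl oxygen stays on C9 on both sides, and the benzene ring with its furan travels as one unit from C9 to N6.

Counted from the minimum at the reactant end of the path, the energies are electronic, at B3LYP-D3(BJ)/def2-SVP in the gas phase; how far a bond has come is measured by the share made of its change in Wiberg bond order from end to end of the path. This step's barrier is 41.0 kcal/mol and its reaction energy -46.6 kcal/mol. At the saddle point C5-N6 measures 2.12 Å (bond order 0.18), C5-C9 measures 1.56 Å (bond order 0.80) and N6-N1 measures 1.77 Å (bond order 0.52). The 165 steps of its class, computed alike, have a median of 35% for how far the three forming and breaking bonds have come at the saddle point, and eight of ten lie between 33% and 36%; here it is 34% on the mean: this step lies at the lower edge of that span, within a point of its end. Halved at the median of their reaction energies, -47.7 kcal/mol, these steps show a median of 35% at the saddle points of the more downhill half and of 35% in the other half: within a point of each other: in this class the two halves do not part; this step is of the less downhill half. From class to class: of the 87 classes computed alike, the third whose median reaction energies are the most downhill (-107.9 kcal/mol to -31.5 kcal/mol) has its classes' saddle points at a median of 27%, the middle third 39%, the third at the uphill end (-9.5 kcal/mol to +39.7 kcal/mol) 51%; this step's class, at -47.7 kcal/mol, is of the first third; for related steps textbooks know this direction, the more downhill the earlier the saddle point, as the Hammond postulate. In this step's class the bonds have come within 2 points of the class's median in eight of ten or more of the steps: so much to allow for on a next step of the class. With the geometries unchanged, a better level, ωB97M-V/def2-TZVP, gives this step a barrier of 31.8 kcal/mol. For steps of this kind ωB97M-V/def2-TZVP puts the reaction energy about 8 kcal/mol lower than B3LYP-D3(BJ)/def2-SVP does, which would make it about -55 kcal/mol for this step. At ωB97M-V/def2-TZVP the median reaction energy for this step's class would be about -56 kcal/mol in place of -47.7 kcal/mol.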